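Read as drawn, the reaction `[CH2:6]=[O+:4][O-:2].CCS[CH:1]=[CH2:5]>>CCS[C@H:1]1[CH2:6][O:4][O:2][CH2:5]1` carries one group other than hydrogen on its reacting carbons: an ethylthio group, bound through its sulfur atom to C1. In the alkene `[CH2:5]=[CH:1]SCC`, C1 holds that group and one hydrogen, and it is doubly bonded to C5, a methylene end with two hydrogens. The carbonyl oxide `[CH2:6]=[O+:4][O-:2]` bears two hydrogens on C6. C6 is doubly bonded to the central oxygen O4, which carries the formal positive charge, and O4 is singly bonded to the terminal oxygen O2, which carries the formal negative charge. The sulfur atom thus stands directly on C1, and the ethyl chain, two carbons long, lies beyond it. As drawn, from left to right, this step is a 1,3-dipolar cycloaddition of a carbonyl oxide to an alkene.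

Two bonds form between the partners. C6-C1 is a new bond, joining the methylene carbon of the carbonyl oxide to the sulfur-bearing carbon of the alkene. O2-C5 is the other new bond, joining the terminal oxygen to the methylene end of the alkene. C6-O4 drops to a single bond, and C1-C5 drops to a single bond. The atoms then link up in the sequence C1, C6, O4, O2, C5 and back to C1.

The product holds a five-membered ring of three carbon atoms and two adjacent oxygen atoms, and it is drawn without formal charges. The oxygen-oxygen bond of the carbonyl oxide stays in that ring as a single bond. In the product, C1 keeps its ethylthio group and its one hydrogen and is not a stereocentre; its stereo mark arises only from the atom labels. Its two ring neighbours, C5 and C6, are both methylene carbons, and each of them is bonded to one of the ring oxygens, O2 and O4 respectively. The ethylthio group therefore stands on the ring carbon across from the oxygen-oxygen bond.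

The saddle point of this step has the endo shape. How far have C6-C1 and O2-C5 come at that point on the path, and where does this step stand among its like?

Counted from the complex of the two partners, the energies are electronic, at B3LYP-D3(BJ)/def2-SVP in the gas phase; how far a bond has come is measured by the share made of its change in Wiberg bond order from end to end of the path. 6.0 kcal/mol up to the saddle point, -53.5 kcal/mol from end to end of the path. The saddle point has C6-C1 at 2.34 Å (bond order 0.26) and O2-C5 at 2.32 Å (bond order 0.23). On the mean the two forming bonds have come 24% of their way at the saddle point; the 97 steps of its class computed alike show a median of 21%, eight of ten between 17% and 27%: this step lies inside that span. Halved at the median of their reaction energies, -52.6 kcal/mol, these steps show a median of 20% at the saddle points of the more downhill half and of 25% in the other half: in this class the bonds have come less far at the saddle points of the more downhill steps; this step is of the more downhill half. Beside two other classes computed alike, from the most downhill on, each with its median reaction energy and the median of how far the bonds have come at its saddle points: this step's own class, 97 steps: -52.6 kcal/mol, 21%; 138 steps of the kind a six-electron ring closure of a dienylketene to a cyclohexa-2,4-dienone: -29.2 kcal/mol, 27%; 55 steps of the kind a [3,3]-sigmatropic shift of an allylic azide (Winstein rearrangement): +3.5 kcal/mol, 52%. On a next step of this step's class allow for 6 points to either side of the class's median: eight of ten or more of its steps lie within that; less far the more downhill that next step is.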